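`C/[N:4]=[CH:7]/[C:6](Cl)=[C:3](C)[CH3:1]`

Look at what hangs on the chain. N4 carries a methyl group and is double-bonded to C7, which bears one hydrogen. C6, next along, carries the chlorine and is double-bonded to C3. C3 carries two methyl groups, and one of them is C1, which holds H1. The reaction as drawn is `C/[N:4]=[CH:7]/[C:6](Cl)=[C:3](C)[CH3:1]>>C[NH:4]/[CH:7]=[C:6](/Cl)[C:3](C)=[CH2:1]`. As drawn, from left to right, this step is a [1,5] sigmatropic shift of hydrogen from a methyl group, cis to the imine carbon and facing the lone pair of nitrogen, to the nitrogen of a 1-azadiene, giving a dienamine. H1 leaves C1 and lands on N4: H1-C1 breaks and H1-N4 forms. C1-C3 rises to a double bond, C3-C6 drops to a single bond, C6-C7 rises to a double bond and C7-N4 drops to a single bond. C1 is now a methylene end on C3, and N4 is an amine nitrogen bearing the former H1 beside its methyl group. Both barriers are electronic energies in the gas phase, counted from the reactant at its lowest located minimum, on geometries from B3LYP-D3(BJ)/def2-SVP. The barrier of this step: 29.5 kcal/mol at M06-2X/def2-TZVP; 30.0 kcal/mol at ωB97M-V/def2-TZVP; the move, +0.5 kcal/mol. Of its class 193 steps are computed alike: for them that move has a median of +0.5 kcal/mol, and eight of ten lie between +0.2 kcal/mol and +0.8 kcal/mol: this step lies inside that span. The ωB97M-V/def2-TZVP barrier of a next step computed alike is estimated from its M06-2X/def2-TZVP barrier by adding the class's median, and 0.3 kcal/mol is the allowance: among the steps counted the allowance covered eight of ten or more. Before anything is added, this step's two barriers stand 0.5 kcal/mol apart; the sum with the median is 30.0 kcal/mol, 0.0 kcal/mol the distance left: within the allowance. This step belongs to the 193 steps counted.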